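`O=[N+]([O-])/[CH:1]=[CH:7]/[CH:9]=[CH2:5].CO/[CH:4]=[CH:6]/C=O`

Swap the methyl group on C1 of the diene for a nitro group: what happens to the barrier and to the two new bonds at the transition state?

The nitro member as drawn: `O=[N+]([O-])/[CH:1]=[CH:7]/[CH:9]=[CH2:5].CO/[CH:4]=[CH:6]/C=O>>CO[C@H:4]1[C@H:1]([N+](=O)[O-])[CH:7]=[CH:9][CH2:5][C@@H:6]1C=O`. The methyl member uses the diene `[CH2:5]=[CH:9]/[CH:7]=[CH:1]/C` with the same partner, `CO/[CH:4]=[CH:6]/C=O`. In both members C1-C4 forms and C5-C6 forms, and a ring of six atoms closes. Reading the drawing around that ring, C6-C4 drops to a single bond, C5-C9 and C7-C1 drop to single bonds, and C9-C7 rises to a double bond. C4 carries the methoxy group and C6 carries the formyl group. The varied group stands on C1, an atom that gains a bond.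

Open points for these notes: how high is the barrier in each member? Which new bond responds to the swap, C1-C4 at the changed carbon, or C5-C6 at the other end of the diene, or both? Where does each step end?

A note for every energy below: unless something else is named, barriers are counted from the separated molecules and given in electronic energy, in the gas phase, at ωB97M-V/def2-TZVP//B3LYP-D3(BJ)/def2-SVP. Each member's transition state is the endo one; the exo paths are not compared here. In the calculation, from the methyl member to the nitro member the barrier in electronic energy above the separated molecules at ωB97M-V/def2-TZVP//B3LYP-D3(BJ)/def2-SVP in the gas phase goes down by 3.1 kcal/mol, from 24.8 kcal/mol to 21.7 kcal/mol.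

Now the two transition states, bond by bond. For all talk of how far a bond has come: bond orders are Wiberg bond orders in the IAO basis, at B3LYP-D3(BJ)/def2-SVP. Start at the changed carbon: what has happened to C1-C4? C1-C4 at the transition state of the nitro member, 2.36 Å, is longer than that bond at the transition state of the methyl member, 2.09 Å, and the share of its change in bond order that C1-C4 has made at the transition state of the nitro member, 31%, is smaller than that at the transition state of the methyl member, 47%.

Then the other new bond, C5-C6, at the methylene end of the diene. C5-C6 at the transition state of the nitro member, 2.09 Å, is shorter than that bond at the transition state of the methyl member, 2.28 Å, and the share of its change in bond order that C5-C6 has made at the transition state of the nitro member, 45%, is larger than that at the transition state of the methyl member, 35%.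

Now each member on its own. C1-C4 at the transition state of the methyl member, 2.09 Å, is shorter than C5-C6, 2.28 Å, and C1-C4 at the transition state of the nitro member, 2.36 Å, is longer than C5-C6, 2.09 Å. As for the place of each saddle point on its path, the transition state of the methyl member is central, and the transition state of the nitro member is early.

Where does each step end? The computed answer: the reaction energy in electronic energy between the separate, relaxed molecules of the two sides at ωB97M-V/def2-TZVP//B3LYP-D3(BJ)/def2-SVP in the gas phase for the nitro member, -37.5 kcal/mol, is lower than that for the methyl member, -35.9 kcal/mol.

One further look at the barriers: the barrier in electronic energy above the separated molecules at B3LYP-D3(BJ)/def2-SVP in the gas phase for the nitro member, 13.5 kcal/mol, is lower than that for the methyl member, 18.3 kcal/mol.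

And the C5-C6 distance at the transition state: does it go along with the barrier here?

In this pair the lower barrier in electronic energy above the separated molecules at ωB97M-V/def2-TZVP//B3LYP-D3(BJ)/def2-SVP in the gas phase goes with the shorter C5-C6 distance at the transition state.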